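Start with what the forecaster could see, and what it could not. It had the structures, the bonds that change, the level and the medium, and you have much the same view now. It had no number from the calculation. Here is the step, with labels on the reacting atoms: `COC(=O)O[C:4]1=[CH:1][CH:3]=[CH:2][CH2:8][S:6](=O)(=O)[CH2:7]1>>COC(=O)O[C:4](/[CH:1]=[CH:3]\[CH:2]=[CH2:8])=[CH2:7].O=[S:6]=O`. The step drawn here, read from left to right, is a cheletropic loss of sulfur dioxide from a 2,7-dihydrothiepine 1,1-dioxide to a hexa-1,3,5-triene whose middle double bond is cis along the chain.

Read the drawing with me. What is in the ring? The ring of the reactant has seven atoms. Going round it you meet C4, C1, C3, C2, C8, S6 and C7. Sulfur S6 carries two oxygens and is bonded to both C8 and C7. C4 bears the carbonate group through its oxygen, and C4 is joined to C7. C8 is joined to C2. Which bonds must go? Two bonds break, C8-S6 and C7-S6, and the sulfur leaves with its two oxygens. The six carbons stay behind as a chain. C8-C2, C3-C1 and C4-C7 each rise to a double bond in the drawn product, while C2-C3 and C1-C4 drop to a single bond.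

Now follow the forecaster. Which end should let go more readily? The forecaster reasoned that the oxygen on C4 would donate into the growing conjugated system. It reasoned that this would make the C7 end readier to give up its bond to sulfur. So C7-S6 should be stretched further than C8-S6 at the saddle point. The forecaster assumed that the gap between the two would stay small, since both bonds should weaken together. How far along the path should the saddle point lie? The forecaster judged that the bonds to sulfur would be partly broken while the triene would not yet be planar. It concluded that the transition state would be central. And the height of the barrier? The forecaster reasoned that sulfur dioxide would be a good leaving fragment and that a conjugated triene would be a favourable product. It expected both to keep the barrier down.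

Now to the calculation, one bond at a time. In the reactant the optimised structure has a C8-S6 distance of 1.85 Å at the reactant end of the path and a C7-S6 distance of 1.85 Å. Move to the saddle point and take the C8 side: there you find a C8-S6 distance of 2.50 Å at the transition state. The forecast of 2.35 Å for C8-S6 is 0.15 Å shorter than the calculated value and counts as a hit. On the C7 side the structure shows a C7-S6 distance of 2.21 Å. The forecast of 2.45 Å for C7-S6 is 0.24 Å longer than the calculated value. The forecast that C7-S6 would be stretched further than C8-S6 does not hold: C8-S6 is the longer of the two at the saddle point.

How far have the bonds come? By bond order is meant the Wiberg bond order in the IAO basis, by charge the IAO charge, at B3LYP-D3(BJ)/def2-SVP. The bond order of C7-S6 at the transition state, 0.36, is larger than that of C8-S6, 0.21. Among the carbon-carbon bonds you find a C8-C2 bond order of 1.57 at the transition state, a C3-C1 bond order of 1.51 and a C4-C7 bond order of 1.39. Beside them stand a C2-C3 bond order of 1.32 and a C1-C4 bond order of 1.31. Now the progress along each breaking bond. C8-S6 has made 71% of its change in bond order, and C7-S6 has made 49% of its change in bond order. The two breaking bonds have made 60% of their change in bond order on average. The blind forecast that the transition state would be central does not hold: the saddle point is late.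

What about the charges, reactant beside saddle point? For sulfur you have 1.90 e on S6 at the reactant end of the path and 1.48 e on S6 at the transition state. At the C8 end you have -0.45 e on C8 at the reactant end of the path and -0.29 e on C8 at the transition state. At the C7 end you have -0.46 e on C7 at the reactant end of the path and -0.37 e on C7 at the transition state.

That leaves the energy. How high is the climb? Barriers are counted from the reactant at its lowest located minimum; unless something else is named they are given in electronic energy, in the gas phase, at ωB97X-D/def2-TZVP//B3LYP-D3(BJ)/def2-SVP. Between the two ends of the step the calculation places a 19.8 kcal/mol reaction energy in electronic energy between the separate, relaxed molecules of the two sides at ωB97X-D/def2-TZVP//B3LYP-D3(BJ)/def2-SVP in the gas phase. The climb to the saddle point comes out as a 33.6 kcal/mol barrier in electronic energy above the reactant at its lowest located minimum at ωB97X-D/def2-TZVP//B3LYP-D3(BJ)/def2-SVP in the gas phase. The blind forecast of 28.0 kcal/mol for the barrier in electronic energy above the reactant at its lowest located minimum at ωB97X-D/def2-TZVP//B3LYP-D3(BJ)/def2-SVP in the gas phase lies 5.6 kcal/mol under the calculated value.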